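Start with the groups you can read off the drawing: `CC[C:8]([CH:4]=[CH2:9])=[CH2:7].FC(F)[CH:1]=[O:6]>>CC[C:8]1=[CH:4][CH2:9][O:6][C@H:1](C(F)F)[CH2:7]1`. Where are the reacting atoms? On the left you find C7 and C9, the two methylene ends of the chain C7, C8, C4, C9. Now look next door. C8 carries the ethyl group and stands beside C7, and C4, beside C9, carries a hydrogen. In the other molecule, C1 carries the difluoromethyl group and a hydrogen, and it has a double bond to O6.

What has to happen to reach the right-hand side? C7-C1 forms and C9-O6 forms, and the product has a six-membered ring. Read the ring and you see that C8-C4 rises to a double bond, while C7-C8, C4-C9 and C1-O6 each drop to a single bond.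

As drawn, from left to right, this step is a hetero-Diels-Alder reaction of a diene with a heterodienophile.

At the saddle point the reacting atoms form a ring of six atoms, and with the difluoromethyl group as the reference group this transition state is endo. That saddle point and the minima on both sides were optimised at B3LYP-D3(BJ)/def2-SVP, and every other level you meet today is a single point on those geometries. So you have two questions. How high is this saddle point? And how far does its number differ from level to level?

Here the level is B3LYP-D3(BJ)/def2-SVP in the gas phase, energies are told in electronic energy and a barrier is measured from the separated molecules, save where something else is named.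

Take the shifts before the barriers. Begin with the same functional on the other basis set. Set against B3LYP-D3(BJ)/def2-SVP, B3LYP-D3(BJ)/def2-TZVP//B3LYP-D3(BJ)/def2-SVP raises the barrier, counted from the separated molecules, by 4.3 kcal/mol; both barriers are in electronic energy in the gas phase. Now the other functional on the first basis set. Set against B3LYP-D3(BJ)/def2-SVP, PBE0-D3(BJ)/def2-SVP//B3LYP-D3(BJ)/def2-SVP lowers the barrier, counted from the separated molecules, by 1.9 kcal/mol; both barriers are in electronic energy in the gas phase. And the other functional on the other basis set? Set against B3LYP-D3(BJ)/def2-SVP, PBE0-D3(BJ)/def2-TZVP//B3LYP-D3(BJ)/def2-SVP raises the barrier, counted from the separated molecules, by 1.5 kcal/mol; both barriers are in electronic energy in the gas phase.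

Now for the barriers themselves, in the same order of levels, with the geometry's own level at the head of the list. Keeping the structures of the saddle point and of the minima on both sides as B3LYP-D3(BJ)/def2-SVP gave them, the barrier in electronic energy above the separated molecules in the gas phase is 11.2 kcal/mol at B3LYP-D3(BJ)/def2-SVP, 15.5 kcal/mol at B3LYP-D3(BJ)/def2-TZVP, 9.3 kcal/mol at PBE0-D3(BJ)/def2-SVP and 12.7 kcal/mol at PBE0-D3(BJ)/def2-TZVP.

What about the far end of the path, where the ring stands finished? Here you have a reaction energy that comes to -35.3 kcal/mol between the separate, relaxed molecules of the two sides, in electronic energy at B3LYP-D3(BJ)/def2-SVP in the gas phase. Beside it stands a reaction energy that comes to -27.8 kcal/mol between the separate, relaxed molecules of the two sides, in electronic energy at B3LYP-D3(BJ)/def2-TZVP//B3LYP-D3(BJ)/def2-SVP in the gas phase. Next comes a reaction energy that comes to -44.2 kcal/mol between the separate, relaxed molecules of the two sides, in electronic energy at PBE0-D3(BJ)/def2-SVP//B3LYP-D3(BJ)/def2-SVP in the gas phase. And the list closes with a reaction energy that comes to -38.2 kcal/mol between the separate, relaxed molecules of the two sides, in electronic energy at PBE0-D3(BJ)/def2-TZVP//B3LYP-D3(BJ)/def2-SVP in the gas phase.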